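Take `C[C:9](=O)[CH2:5]C[C:8](=O)[O:2]O>>O=[C:8]1C[CH2:5]1.C[C:9](=O)[O:2]O`: which bonds change here, and how do I read the barrier of a step like this one?

C5-C8 forms and C9-O2 forms, while C5-C9 breaks and C8-O2 breaks. What changes in this step is this: a carbon-carbon bond forms, a carbon-oxygen bond forms, a carbon-carbon bond breaks and a carbon-oxygen bond breaks; the class of this step holds steps that start from one molecule, taken from two public data sets and computed anew, that share one pattern of such changes with it. The class takes in which changing bonds share an atom and leaves out all else in a structure; in size the members go up to 10 non-hydrogen atoms.

Start with the one reactant, an open chain of five carbons. Near one end of the chain stands C9, a ketone carbon that bears a methyl group, a doubly bonded oxygen and C5. C5 is a methylene carbon, joined to C9 and to an unlabelled methylene carbon. That unlabelled carbon is joined to C8, the carbonyl carbon at the other end of the chain. C8 bears a doubly bonded oxygen and O2, and O2 carries a further oxygen with its hydrogen: this end of the chain is a peroxy acid group.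

At the saddle point the reacting atoms C5, C8, O2 and C9 form a ring of four atoms.

The products are two molecules. New in one of them is a three-membered ring of C8, C5 and the unlabelled methylene carbon, a cyclic ketone with its carbonyl carbon at C8. New in the other is O2 on C9, where the methyl group and the doubly bonded oxygen now share C9 with a peroxy acid oxygen.

The two barriers told here count from the minimum at the reactant end of the path; in this class one molecule passes through the saddle point; all at B3LYP-D3(BJ)/def2-SVP in the gas phase, the geometries and harmonic frequencies too. At absolute zero the vibrations still hold energy, the zero-point energy; its change up to the saddle point corrects the electronic barrier. For this step the calculation gives 87.7 kcal/mol in electronic energy and 85.1 kcal/mol with zero-point energy: its correction is -2.6 kcal/mol. 92 steps of the class are counted: their median correction is -4.3 kcal/mol, and four of five run from -5.2 kcal/mol to -3.1 kcal/mol; this step's correction lies over that range. A margin of 1.2 kcal/mol around the electronic barrier less 4.3 kcal/mol took in at least four in five of these steps: keep it for a further step. Here: 83.4 kcal/mol with the median correction, 85.1 kcal/mol by the calculation: 1.7 kcal/mol apart, outside the margin.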